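`C[Si](C)(C)[C@H:4]1[CH2:8][CH:9]=[N:7]1`

C8-C4 breaks, C8-C9 rises to a double bond, N7-C4 rises to a double bond and C9-N7 drops to a single bond: that is the whole change in `C[Si](C)(C)[C@H:4]1[CH2:8][CH:9]=[N:7]1>>C[Si](C)(C)/[CH:4]=[N:7]\[CH:9]=[CH2:8]`. The reactant, `C[Si](C)(C)[C@H]1CC=N1`, is a four-membered ring of three carbons and one nitrogen, with one double bond in the ring, between carbon and nitrogen, and a trimethylsilyl group on the saturated carbon next to that nitrogen. In the labelled drawing, `C[Si](C)(C)[C@H:4]1[CH2:8][CH:9]=[N:7]1`, this saturated carbon is C4. It is a stereocentre and carries one hydrogen and the silicon of the trimethylsilyl group, and its ring neighbours are C8 and N7. C8 is the methylene of the ring, placed between C4 and C9. C9 is the imine carbon of the ring and carries one hydrogen. N7 bears no substituent, and its two neighbours are C9 and C4. The product, `C=C/N=C\[Si](C)(C)C`, is an open chain of four heavy atoms, and its labelled form, `C[Si](C)(C)/[CH:4]=[N:7]\[CH:9]=[CH2:8]`, shows them in the sequence C4, N7, C9, C8. The trimethylsilyl group stays on C4, unchanged, and C4 keeps its hydrogen. N7 stands inside the chain, between C4 and C9. C9 keeps its hydrogen, and C8 keeps its two hydrogens and is now the terminal methylene of a vinyl group on nitrogen. No hydrogen moves and no bond to silicon changes, so reactant and product are isomers. The stereocentre at C4 is gone. In the drawn product the trimethylsilyl group and the vinyl group stand on the same side of the double bond between C4 and N7.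

A card of this reaction's class is counted over 44 reactions that we have computed ourselves, each with a path that joins its two ends; each is, as drawn, a four-electron ring opening of a 1-azetine; all of them are computed here along the path that forms the new carbon-nitrogen double bond in the (Z) form, and start from a 1-azetine with a group at position 4, the saturated carbon on nitrogen. At ωB97M-V/def2-TZVP//B3LYP-D3(BJ)/def2-SVP in the gas phase, all energies are electronic; a barrier counts from the minimum at the reactant end of the path. From 35.7 kcal/mol to 42.9 kcal/mol run the middle eight tenths of the card's barriers; the median of all is 39.2 kcal/mol. With each member left out in turn, the median of the others misses its barrier by 1.9 kcal/mol on the mean and comes within two kcal/mol for 68% of them. This reaction's own estimate, made without it, is 39.2 kcal/mol. Calculated, the barrier is 33.4 kcal/mol. Against the card's middle eight tenths this barrier lies under the span's lower end. The estimate came out 5.8 kcal/mol too high, a miss larger than the card's mean error of 1.9 kcal/mol. At the saddle point, for C8-C4 the card's middle eight tenths run from 2.13 Å to 2.17 Å, the card's estimate is 2.16 Å, the calculated length 2.14 Å. Judged by how far the bond changes have come, the transition state is central.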